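`N[C:8]1([CH:7]=[C:1]=[O:5])NN[C:2]1=O`

Let us start with the bonds. In this step C2-C1 forms and C2-C8 breaks, and you can read both off the drawn structures. The reactant is `N[C:8]1([CH:7]=[C:1]=[O:5])NN[C:2]1=O`: a ring of four atoms as drawn, made of C8, two nitrogen atoms and the carbonyl carbon C2. C8 also carries an amino group and a side chain, in which C7 is joined to C1 and C1 to O5. The product is `N[c:8]1[nH][nH][c:2](=O)[c:1](=[O:5])[cH:7]1`, a ring of six atoms as drawn.

What has happened to C2? It has let go of C8 and taken hold of C1, so C7 and C1 are now ring members, placed between C8 and C2. Which atoms are involved at the saddle point? C2, C8, C7 and C1, and there the reacting atoms form a ring of four atoms.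

Now you need an energy, and with it a convention. In what I tell you from here on, the level is B3LYP-D3(BJ)/def2-SVP in the gas phase and the energies are given in electronic energy, unless something else is named; a barrier is counted from the minimum at the reactant end of the path. The saddle point and the minima on both sides of it were optimised at that level, and every other level enters as a single point on those same geometries.

So here are the questions for today. How high is the climb from `NC1(C=C=O)NNC1=O` to the saddle point? And how much does that number move when you change the level and leave the geometries alone?

Take the shifts one by one, starting with the dispersion term. What does it do here? In the calculation, at B3LYP-D3(BJ)/def2-SVP, in electronic energy, the D3(BJ) dispersion term moves the barrier, counted from the minimum at the reactant end of the path, by 0.6 kcal/mol, which counts as about the same.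

Next, change level altogether. What comes of that? You find that, set against B3LYP-D3(BJ)/def2-SVP, M06-2X/def2-TZVP//B3LYP-D3(BJ)/def2-SVP raises the barrier, counted from the minimum at the reactant end of the path, by 8.1 kcal/mol, both in electronic energy in the gas phase.

And the remaining level? There, set against B3LYP-D3(BJ)/def2-SVP, ωB97M-V/def2-TZVP//B3LYP-D3(BJ)/def2-SVP raises the barrier, counted from the minimum at the reactant end of the path, by 8.3 kcal/mol, both in electronic energy in the gas phase.

Only now do we look at the barriers themselves, in the same order of levels. Write them down side by side, each with the name of its level next to it, the way you quote a barrier in any discussion. Computed on the geometries optimised at B3LYP-D3(BJ)/def2-SVP, the saddle point's and those of the minima on both sides, the barrier in electronic energy above the minimum at the reactant end of the path in the gas phase comes to 29.6 kcal/mol at B3LYP-D3(BJ)/def2-SVP, 30.2 kcal/mol at B3LYP/def2-SVP, 37.7 kcal/mol at M06-2X/def2-TZVP and 37.8 kcal/mol at ωB97M-V/def2-TZVP.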